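How far has each of the three forming and breaking bonds come at the saddle point when an amide nitrogen changes places with a ketone oxygen across a ring of four atoms?

The reactant `C[C:9](C[C:7](=O)[N:2](C)C)=[O:3]` holds a ketone and a dimethylamide group, joined through one methylene carbon. C9 is the ketone carbon, bearing a methyl group and doubly bonded to O3. C7 is the amide carbonyl carbon, bonded to N2, which bears two methyl groups. The product `C[C:9]1([N:2](C)C)C[C:7](=O)[O:3]1` is a four-membered ring made of C9, the methylene carbon, C7 and O3. Reading the two drawings side by side, N2-C9 forms, C7-O3 forms, N2-C7 breaks, and C9-O3 drops to a single bond. The second carbonyl oxygen on C7 is drawn double on both sides. The reacting atoms N2, C9, O3 and C7 themselves form a ring of four atoms at the transition state.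

What are the three distances there? The calculation gives 1.57 Å for N2-C9 and 2.00 Å for C7-O3 and 1.89 Å for N2-C7 at the transition state.

Distances of different kinds of bond are awkward to set against each other, and bond orders serve here as the common scale: bond orders are Wiberg bond orders in the IAO basis and charges are IAO charges, at B3LYP-D3(BJ)/def2-SVP on the data set's geometries. On that scale the calculation gives a bond order of 0.80 for N2-C9 at the transition state and a bond order of 0.46 for N2-C7. Which of the two new bonds has come further? The calculation finds that N2-C9 is further along than C7-O3 at the transition state, because the bond order of N2-C9 at the transition state, 0.80, is larger than that of C7-O3, 0.36. As shares of the whole change, N2-C9 has made 75% of its change in bond order at the transition state, and C7-O3 has made 33% of its change in bond order. For the breaking bond, N2-C7 has made 62% of its change in bond order. What of the former ketone double bond? The calculation gives a bond order of 1.12 for C9-O3.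

Does the oxygen carry negative charge in this arrangement? The calculation gives O3 with a charge of -0.62 e and C7 with a charge of 0.48 e.

Where does the saddle point stand between the two sides? By the calculation, on average the three forming and breaking bonds stand at 57% of their change in bond order, and the saddle point is central.

The energies need a convention: unless something else is named, an energy here is an electronic energy at B3LYP-D3/TZVP in the gas phase, and a barrier is counted from the reactant as the data set optimised it on its own. The RGD1 data set gives the energies, at B3LYP-D3/TZVP; ours, on the set's geometries, are the bond orders and charges, at B3LYP-D3(BJ)/def2-SVP; the set assigned the saddle point to this reaction with a trained classifier, and it reports no path followed from it at a DFT level. How high is the climb? The calculation gives a 65.8 kcal/mol barrier in electronic energy at B3LYP-D3/TZVP in the gas phase (above the reactant as the data set optimised it on its own). How do the two sides compare? The calculation gives a reaction energy of 19.4 kcal/mol in electronic energy at B3LYP-D3/TZVP in the gas phase (between the molecules of the two sides, each as the data set optimised it on its own). For the way back, the calculation gives a 46.4 kcal/mol reverse barrier in electronic energy at B3LYP-D3/TZVP in the gas phase (above the product as the data set optimised it on its own).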